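At the reactant end of the path, before any bond has started to change, two separate molecules are present. The step as drawn runs `COC(=O)[N-:2][N+:3](C)=[CH2:7].COC[C:9]#[C:8]C>>COC[C:9]1=[C:8](C)[N:2](C(=O)OC)[N:3](C)[CH2:7]1`.

As drawn, from left to right, this step is a 1,3-dipolar cycloaddition of an azomethine imine to an alkyne.

What does the left-hand molecule offer? It is `[CH2:7]=[N+:3](C)[N-:2]C(=O)OC`, and its reacting part is a chain of three atoms: N2, N3 and C7. N3 stands in the middle, joined to N2 by a single bond as drawn and to C7 by a double bond. N2 carries a formal negative charge and N3 a formal positive one.

What sits on those three atoms? N2 bears a methoxycarbonyl group, attached through its carbonyl carbon. N3 bears a methyl group. C7 is a methylene end, with two hydrogens and no other substituent.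

What does the other molecule offer? It is `C[C:8]#[C:9]COC`, an alkyne with its triple bond between C9 and C8. Neither of these carbons holds a hydrogen. C9 bears a methoxymethyl group and C8 bears a methyl group, so the two ends of the alkyne differ.

Which atoms meet? The two ends of the chain, C7 and N2, each join one alkyne carbon. C7 goes to C9, the carbon with the methoxymethyl group, and N2 goes to C8, the carbon with the methyl group. Two bonds form: C7-C9 and N2-C8.

Which bonds change their order? C7-N3 drops to a single bond, and C9-C8 drops to a double bond. No bond breaks outright, and the formal charges on N2 and N3 are gone from the drawn product.

What stands at the product end? The product `COC[C:9]1=[C:8](C)[N:2](C(=O)OC)[N:3](C)[CH2:7]1` is a five-membered ring. Going round it from N2, one meets N3, C7, C9 and C8, and C8 is bonded back to N2. The double bond of the ring lies between C9 and C8.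

What does each ring atom carry there? N2 keeps its methoxycarbonyl group and N3 its methyl group, and the two nitrogens are still bonded to each other. C7 keeps its two hydrogens and stands between N3 and C9. C9 keeps its methoxymethyl group, and C8 keeps its methyl group.

How far a bond has come means the share that it has made of its change in Wiberg bond order between the path's two ends; energies are electronic, at B3LYP-D3(BJ)/def2-SVP, in the gas phase, counted from the complex of the two partners. 11.1 kcal/mol up to the saddle point, -55.9 kcal/mol from end to end of the path. At the saddle point C7-C9 measures 2.18 Å (bond order 0.32) and N2-C8 measures 2.38 Å (bond order 0.22).

On the mean the two forming bonds have come 26% of their way at the saddle point; the 57 steps of its class computed alike show a median of 24%, eight of ten between 23% and 26%: this step lies at the upper edge of that span. Up to a reaction energy of -58.7 kcal/mol, their median, these steps make up the more downhill half, with saddle points at a median of 24%; the other half at 25%: in this class the two halves do not part clearly; this step is of the less downhill half. Three classes, computed alike and ordered by their median reaction energies, each with that median and, behind it, the median of how far the bonds have come at its saddle points: this step's class, 57 steps: -58.7 kcal/mol, 24%; a [2+2] cycloaddition of two ketenes to a 4-alkylidene beta-lactone (the diketene type), 251 steps: -30.8 kcal/mol, 33%; a [1,5]-sigmatropic shift of a silyl group around a cyclopentadiene ring, 152 steps: +1.4 kcal/mol, 51%.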